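`C=C/[CH:7]=[CH:6]\[CH:1]=[CH:5]/[CH2:9]c1ccoc1>>C=C[CH2:7]/[CH:6]=[CH:1]\[CH:5]=[CH:9]\c1ccoc1`

`C=C/[CH:7]=[CH:6]\[CH:1]=[CH:5]/[CH2:9]c1ccco1>>C=C[CH2:7]/[CH:6]=[CH:1]\[CH:5]=[CH:9]\c1ccco1`

The two reactions drawn here belong to one class: read from left to right, each is a [1,5]-sigmatropic hydrogen shift.

One thing changes between the 3-furyl member and the 2-furyl member: the ring carbon through which the furyl group is attached to C9. Everything else in the two drawings is identical, labels included. A furyl ring has five atoms, four carbons and one oxygen. In each reactant, an open carbon chain starts with a vinyl group on C7, carries double bonds at C6-C7 and C5-C1, and ends at C9, a methylene carbon bearing H9 and the furyl group. For both reactions, H9-C7 forms and H9-C9 breaks: H9 passes from C9 to C7 along the chain. C9-C5 rises to a double bond, C5-C1 drops to a single bond, C1-C6 rises to a double bond, and C6-C7 drops to a single bond. The changed group sits directly on C9, an atom that gives up a bond. In the 3-furyl member the ring carbon bonded to C9 has two carbon neighbours in the ring, with the oxygen one atom away from it. In the 2-furyl member that ring carbon is bonded to the ring oxygen itself. Each product has C7 as a methylene carbon bearing the vinyl group, double bonds at C1-C6 and C9-C5, and the furyl ring still on C9.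

Electronic energy and the gas phase apply to every barrier here; two barriers that lie 1.0 kcal/mol or less apart count as too close to call; each structure is the one optimised at B3LYP-D3(BJ)/def2-SVP, whatever the level of its energy; the zero of both barriers is the reactant at its lowest located minimum.

At B3LYP/def2-SVP, the 3-furyl member has a barrier of 39.3 kcal/mol and the 2-furyl member one of 38.1 kcal/mol, a gap of 1.2 kcal/mol with the 2-furyl member as the lower.

At B3LYP-D3(BJ)/def2-SVP the calculation gives 36.4 kcal/mol for the 3-furyl member and 35.2 kcal/mol for the 2-furyl member; between the two lies a gap of 1.2 kcal/mol, the 2-furyl member being the lower.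

Set against B3LYP/def2-SVP, B3LYP-D3(BJ)/def2-SVP moves the 3-furyl member's barrier by -2.9 kcal/mol and the 2-furyl member's by -2.9 kcal/mol; the gap, the 2-furyl member's barrier less the 3-furyl member's, stays at -1.2 kcal/mol: unchanged to the tenth.

Taking the counted pairs of the class together, 243 pairs of 139 reactions, barriers move by 2.5 kcal/mol in the median, gaps by 0.3 kcal/mol, each taken without its sign; in eight of ten pairs the gap moves by 0.8 kcal/mol at most; the order that is called at B3LYP/def2-SVP, in 113 pairs, stands at B3LYP-D3(BJ)/def2-SVP in 99, is turned round in 1 and is too close to call in 13; this pair is one of those counted.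

As for a further pair of this class, take the gap at B3LYP/def2-SVP as the estimate of the gap at B3LYP-D3(BJ)/def2-SVP, usually to within 0.8 kcal/mol; a single barrier is another matter: its median move, 2.5 kcal/mol, is at least twice the gap's, 0.3 kcal/mol; these numbers are on the change of level alone, not on how true either level is.

Worked on this pair: a move of 0.0 kcal/mol, within the allowance of 0.8 kcal/mol; the pair's order holds: the 2-furyl member has the lower barrier at B3LYP/def2-SVP and at B3LYP-D3(BJ)/def2-SVP.

How often such an estimate holds was counted on some computed cases of the class; for further cases it may hold less often.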